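`CS(=O)(=O)[N:7]=[N+:6]=[N-:4].CC(=O)N[C:8](C)=[CH2:3]`

Two bonds have to be made, N7-C8 and N4-C3, and none is drawn as breaking. C8-C3 drops to a single bond, and so does N7-N6. The step as drawn is `CS(=O)(=O)[N:7]=[N+:6]=[N-:4].CC(=O)N[C:8](C)=[CH2:3]>>CC(=O)N[C@:8]1(C)[N:7](S(C)(=O)=O)[N:6]=[N:4][CH2:3]1`. The step drawn here, read from left to right, is a 1,3-dipolar cycloaddition of an azide to an alkene.

The azide `CS(=O)(=O)[N:7]=[N+:6]=[N-:4]` is a chain of three nitrogen atoms. N7 is the one bonded to sulfur, and that sulfur carries a methyl group and two oxygens. N6 stands in the middle and bears the formal positive charge, and N4 is the terminal atom with the formal negative charge. The alkene `[CH2:3]=[C:8](C)NC(C)=O` has two different ends: C8 carries a methyl group and the nitrogen of the acetamide group, while C3 is a methylene end. The labels pair N7 with C8 and N4 with C3. In the product `CC(=O)N[C@@:8]1(C)[CH2:3][N:4]=[N:6][N:7]1S(C)(=O)=O` the five atoms N7, N6, N4, C3 and C8 make up a five-membered ring, with the sulfonyl group on N7, and with the methyl group and the acetamide nitrogen both on C8.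

The drawings leave the energies and the course of the bonds open, and the numbers from here on need a convention. What follows is electronic energy at B3LYP-D3(BJ)/def2-SVP in the gas phase, with each barrier counted from the complex of the two partners, wherever nothing else is named. Bond orders are Wiberg bond orders in the IAO basis and charges are IAO charges.

The atoms to watch along the path are N7 and C8 on one side, N4 and C3 on the other. At 3% of the stretch of the path in which the bonds change, the electronic energy at B3LYP-D3(BJ)/def2-SVP in the gas phase is 11.7 kcal/mol above the complex of the two partners, with N7-C8 at 2.61 Å (bond order 0.05), N4-C3 at 2.47 Å (0.08).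

Where on this stretch does the transition state lie? The transition state lies at 36% of the stretch of the path in which the bonds change.

How far have the two forming bonds come there? At the transition state the two forming bonds stand, on average, at 35% of their change in bond order; under 40% counts as early and over 60% as late, so it is early; the per cent of the stretch measures something else, the place on the way.

How high does the transition state stand? The calculation gives a 19.8 kcal/mol barrier above the complex of the two partners, in electronic energy at B3LYP-D3(BJ)/def2-SVP in the gas phase. Beside it stands a 24.8 kcal/mol barrier above the complex of the two partners, in electronic energy at ωB97M-V/def2-TZVP//B3LYP-D3(BJ)/def2-SVP in the gas phase.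

Which of the two new bonds, N7-C8 or N4-C3, has come further at the transition state? At the transition state, N7-C8 is less advanced than N4-C3.

And along the path, do these two bonds change together or one after the other? Along the path N7-C8 lags behind N4-C3. N4-C3 has made half of its change by 38% of the stretch of the path in which the bonds change, and N7-C8 has made half of its change by 65% of that stretch. The path runs in one stage.

The atoms N7 and C8 are the ones to look at next. At 74% of the stretch of the path in which the bonds change, the electronic energy at B3LYP-D3(BJ)/def2-SVP in the gas phase is 7.7 kcal/mol above the complex of the two partners, with N7-C8 at 1.98 Å (bond order 0.55), N4-C3 at 1.51 Å (0.95). From the point at 74% of that stretch the energy has 18.6 kcal/mol yet to fall to the minimum at the product end of the path. For the step as drawn, the calculation finds a reaction energy of -10.9 kcal/mol between the minima at the two ends of the path, in electronic energy at B3LYP-D3(BJ)/def2-SVP in the gas phase.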